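Notes to self, starting at the reactant end of the path, where the two partners are still separate molecules. The reaction as drawn, with labels on the reacting atoms: `Cc1ccc([N:1]=[N+:5]=[N-:7])cc1.N#C[C:3](C#N)=[CH2:4]>>Cc1ccc([N:1]2[N:5]=[N:7][C:3](C#N)(C#N)[CH2:4]2)cc1`. The step drawn here, read from left to right, is a 1,3-dipolar cycloaddition of an azide to an alkene.

Read the left side atom by atom. The azide chain runs N1, N5, N7, with N1 attached to a benzene ring that carries a methyl group at the opposite position. N5 has the formal plus charge and N7 the formal minus charge. In the alkene, C3 holds both cyano groups and C4 is the methylene end, with its two hydrogens. C4-C3 is the double bond.

Now the right side. The product has a five-membered ring made of three nitrogens and two carbons. Two bonds form: N1-C4 and N7-C3. Each new bond runs from an end of the azide chain to an end of the alkene double bond. So N1 ends up with three neighbours: the benzene ring, N5 and C4. C3 ends up with four: N7, C4 and the two cyano carbons. N5 gets no new bond and becomes the middle nitrogen of the ring. C4-C3 drops to a single bond, and so does N1-N5. The benzene ring, the methyl group and the cyano groups take no part in the drawn changes.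

Conventions for these notes: what follows is electronic energy at B3LYP-D3(BJ)/def2-SVP in the gas phase, with each barrier counted from the complex of the two partners, wherever nothing else is named. Also, the charges are IAO charges and the bond orders are of Wiberg's kind, in the IAO basis.

Take N1-C4 and N7-C3 as the two gaps to watch. Once 1% of the stretch of the path in which the bonds change lies behind, the electronic energy at B3LYP-D3(BJ)/def2-SVP in the gas phase has come to 5.8 kcal/mol above the complex of the two partners; N1-C4 measures 2.45 Å (bond order 0.08), N7-C3 measures 2.87 Å (0.02).

Where does the transition state lie? The transition state is reached at 46% of the stretch of the path in which the bonds change.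

How far have the two forming bonds come there? The two forming bonds have made 37% of their change in bond order at the transition state, on average: by that measure (under 40% early, over 60% late) it is early; where it lies on the way, in per cent of the stretch, is another measure.

How high does the transition state stand? The calculation finds a 16.7 kcal/mol barrier above the complex of the two partners, in electronic energy at B3LYP-D3(BJ)/def2-SVP in the gas phase. Beside it stands a 19.7 kcal/mol barrier above the complex of the two partners, in electronic energy at ωB97M-V/def2-TZVP//B3LYP-D3(BJ)/def2-SVP in the gas phase.

Now the same two gaps, N1-C4 and N7-C3, at the transition state. Once 46% of the stretch of the path in which the bonds change lies behind, the electronic energy at B3LYP-D3(BJ)/def2-SVP in the gas phase has come to 16.7 kcal/mol above the complex of the two partners; N1-C4 measures 1.92 Å (bond order 0.47), N7-C3 measures 2.39 Å (0.24).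

The point at 46% of that stretch is not the path's end: its energy stands 26.9 kcal/mol above the minimum at the product end of the path. The calculation gives a reaction energy that comes to -10.2 kcal/mol between the minima at the two ends of the path, in electronic energy at B3LYP-D3(BJ)/def2-SVP in the gas phase.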